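`CCO/[CH:8]=[CH:4]\[CH2:5][N:6]=[N+:1]=[N-:7]`

An ethoxy group sits on C8, one end of the carbon-carbon double bond, and the azide chain hangs through N6 from the methylene carbon C5, with C4 joining C5 to C8: `CCO/[CH:8]=[CH:4]\[CH2:5][N:6]=[N+:1]=[N-:7]>>CCO[C@@H:8]([CH:4]=[CH2:5])[N:7]=[N+:1]=[N-:6]`. Read from left to right, the drawing has one bond form, N7-C8, and one break, N6-C5. The terminal nitrogen N7 thus ends up on the carbon that carries the ethoxy group. C5-C4 rises to a double bond and C4-C8 drops to a single bond, leaving a vinyl group with C5 as its methylene end. As drawn, from left to right, this step is a [3,3]-sigmatropic shift of an allylic azide (Winstein rearrangement).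

How high is the barrier of this shift, and is that height a single number? Which kind of energy is being quoted, and which method stands behind it? This discussion concerns one saddle point and the quantities computed for it. For what follows, the level is ωB97M-V/def2-TZVP//B3LYP-D3(BJ)/def2-SVP in the gas phase and the energies are given in electronic energy, unless something else is named; a barrier is counted from the reactant at its lowest located minimum. On that footing, the saddle point of this step carries a 24.8 kcal/mol barrier in electronic energy above the reactant at its lowest located minimum at ωB97M-V/def2-TZVP//B3LYP-D3(BJ)/def2-SVP in the gas phase.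

The bare electronic energy is the starting point for the other kinds of energy. Zero-point energy is the vibrational energy that a molecule keeps even in its lowest vibrational state. With that term included, the calculation arrives at a 23.6 kcal/mol barrier in electronic energy with zero-point energy above the reactant at its lowest located minimum at ωB97M-V/def2-TZVP//B3LYP-D3(BJ)/def2-SVP in the gas phase. A parallel comparison runs as follows: going from electronic energy to electronic energy with zero-point energy at B3LYP-D3(BJ)/def2-SVP in the gas phase lowers the barrier, counted from the reactant at its lowest located minimum, by 1.2 kcal/mol. Enthalpy is the next kind, and here the saddle point carries a 23.2 kcal/mol barrier in enthalpy above the reactant at its lowest located minimum at ωB97M-V/def2-TZVP//B3LYP-D3(BJ)/def2-SVP in the gas phase. Alongside it, going from electronic energy to enthalpy at B3LYP-D3(BJ)/def2-SVP in the gas phase lowers the barrier, counted from the reactant at its lowest located minimum, by 1.6 kcal/mol. Free energy comes next, with a 24.7 kcal/mol barrier in free energy (harmonic, 1 atm) above the reactant at its lowest located minimum at ωB97M-V/def2-TZVP//B3LYP-D3(BJ)/def2-SVP in the gas phase. Its parallel comparison is also on hand: going from electronic energy to free energy (harmonic, 1 atm) at B3LYP-D3(BJ)/def2-SVP in the gas phase moves the barrier, counted from the reactant at its lowest located minimum, by 0.1 kcal/mol, which counts as about the same. A separate treatment of the low modes brings a 24.2 kcal/mol barrier in free energy (low modes after Grimme, 1 atm) above the reactant at its lowest located minimum at ωB97M-V/def2-TZVP//B3LYP-D3(BJ)/def2-SVP in the gas phase. The standard state is the remaining choice, and it gives a 24.7 kcal/mol barrier in free energy (harmonic, 1 M) above the reactant at its lowest located minimum at ωB97M-V/def2-TZVP//B3LYP-D3(BJ)/def2-SVP in the gas phase for the harmonic case and a 24.2 kcal/mol barrier in free energy (low modes after Grimme, 1 M) above the reactant at its lowest located minimum at ωB97M-V/def2-TZVP//B3LYP-D3(BJ)/def2-SVP in the gas phase for the low-mode case.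

The method is the other thing that can be varied while the structures stay in place. Returning to electronic energy, keeping the structures of the saddle point and of the minima on both sides as B3LYP-D3(BJ)/def2-SVP gave them, the barrier in electronic energy above the reactant at its lowest located minimum in the gas phase is 21.7 kcal/mol at B3LYP-D3(BJ)/def2-SVP, 23.1 kcal/mol at PBE0-D3(BJ)/def2-TZVP, 25.6 kcal/mol at ωB97X-D/6-311+G(d,p), 28.2 kcal/mol at ωB97X-D/def2-SVP and 24.8 kcal/mol at ωB97M-V/def2-TZVP. Expressed as shifts, going from B3LYP-D3(BJ)/def2-SVP to PBE0-D3(BJ)/def2-TZVP//B3LYP-D3(BJ)/def2-SVP, in electronic energy in the gas phase, raises the barrier, counted from the reactant at its lowest located minimum, by 1.4 kcal/mol. In the same way, going from B3LYP-D3(BJ)/def2-SVP to ωB97X-D/6-311+G(d,p)//B3LYP-D3(BJ)/def2-SVP, in electronic energy in the gas phase, raises the barrier, counted from the reactant at its lowest located minimum, by 3.9 kcal/mol. The third comparison completes the set: going from B3LYP-D3(BJ)/def2-SVP to ωB97X-D/def2-SVP//B3LYP-D3(BJ)/def2-SVP, in electronic energy in the gas phase, raises the barrier, counted from the reactant at its lowest located minimum, by 6.5 kcal/mol.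

The path leads to the rearranged azide. The step has a 1.8 kcal/mol reaction energy in electronic energy between the minima at the two ends of the path at B3LYP-D3(BJ)/def2-SVP in the gas phase. The step also has a 0.4 kcal/mol reaction energy in electronic energy between the minima at the two ends of the path at ωB97M-V/def2-TZVP//B3LYP-D3(BJ)/def2-SVP in the gas phase.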